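On the reacting atoms of `CCO[C@@]1(C)C[C@:9]2(C)[N:8]=[CH:5][C@H:1]1[N:7]=[N:6]2>>CCO[C@@]1(C)C[C:9](C)=[N:8][CH:5]=[CH:1]1.[N:7]#[N:6]` the groups can be read directly. C9 is a bridgehead carrying a methyl group, and its other neighbours are a methylene group, N8 and N6. C1 is the other bridgehead and carries one hydrogen; next to it stands a ring carbon that bears a methyl group and an ethoxy group. C5 carries one hydrogen and is bonded to C1 and N8. Three two-atom bridges join C9 and C1: N8 with C5, N6 with N7, and the methylene carbon with the ether carbon.

Which bonds must change? Comparing the two sides, C9-N6 breaks and N7-C1 breaks, and N6 and N7 leave as one molecule of dinitrogen. C9-N8 rises to a double bond, C1-C5 rises to a double bond, N6-N7 rises to a triple bond, and C5-N8 drops to a single bond. The six-membered ring that remains holds C9, N8, C5, C1, the ether carbon and the methylene carbon. As drawn, from left to right, this step is a retro-Diels-Alder loss of dinitrogen from the bicyclic adduct of an azine and an alkene.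

Where does the geometry come from? The saddle point and the minima on both sides were optimised at B3LYP-D3(BJ)/def2-SVP, and PBE0-D3(BJ)/def2-SVP and PBE0-D3(BJ)/def2-TZVP are single points on those geometries. Barriers are counted from the reactant at its lowest located minimum; unless something else is named they are given in electronic energy, in the gas phase, at B3LYP-D3(BJ)/def2-SVP.

What does each of the other levels do to the barrier, and in which direction? The first of them keeps the basis set of the geometry and changes the functional. In the calculation, going from B3LYP-D3(BJ)/def2-SVP to PBE0-D3(BJ)/def2-SVP//B3LYP-D3(BJ)/def2-SVP, in electronic energy in the gas phase, raises the barrier, counted from the reactant at its lowest located minimum, by 3.4 kcal/mol. The second keeps that new functional and changes the basis set. For this step, going from B3LYP-D3(BJ)/def2-SVP to PBE0-D3(BJ)/def2-TZVP//B3LYP-D3(BJ)/def2-SVP, in electronic energy in the gas phase, raises the barrier, counted from the reactant at its lowest located minimum, by 2.5 kcal/mol.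

How high, then, is the barrier itself at each level? For this saddle point, with the saddle point and the minima on both sides kept as optimised at B3LYP-D3(BJ)/def2-SVP, the barrier in electronic energy above the reactant at its lowest located minimum in the gas phase comes to 6.8 kcal/mol at B3LYP-D3(BJ)/def2-SVP, 10.3 kcal/mol at PBE0-D3(BJ)/def2-SVP and 9.4 kcal/mol at PBE0-D3(BJ)/def2-TZVP.

And the energy of the whole step, from `CCO[C@@]1(C)C[C@]2(C)N=C[C@H]1N=N2` to `CCO[C@]1(C)C=CN=C(C)C1` and `N#N`? The calculation assigns the step a reaction energy in electronic energy between the separate, relaxed molecules of the two sides at B3LYP-D3(BJ)/def2-SVP in the gas phase that comes to -33.4 kcal/mol. Beside it stands a reaction energy in electronic energy between the separate, relaxed molecules of the two sides at PBE0-D3(BJ)/def2-SVP//B3LYP-D3(BJ)/def2-SVP in the gas phase that comes to -25.4 kcal/mol. The third figure is a reaction energy in electronic energy between the separate, relaxed molecules of the two sides at PBE0-D3(BJ)/def2-TZVP//B3LYP-D3(BJ)/def2-SVP in the gas phase that comes to -30.0 kcal/mol.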